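`CC(=O)[C:5]1=[CH:2][C@H:7](c2ccccc2)[O:9][C:4](=O)[CH2:6]1`

Two ring bonds have to break, C6-C4 and C7-O9, in `CC(=O)[C:5]1=[CH:2][C@H:7](c2ccccc2)[O:9][C:4](=O)[CH2:6]1>>CC(=O)[C:5](/[CH:2]=[CH:7]/c1ccccc1)=[CH2:6].O=[C:4]=[O:9]`. The reactant has one six-membered lactone ring, and it carries an acetyl group and a phenyl group. Cutting the two bonds releases C4 and O9 as carbon dioxide, with O9-C4 rising to a double bond. What stays behind is a chain of four carbons. In that chain C6-C5 rises to a double bond and C2-C7 rises to a double bond, while C5-C2 drops to a single bond. The acetyl group stays on C5, and the phenyl group stays on C7. The step drawn here, read from left to right, is a retro-hetero-Diels-Alder loss of carbon dioxide from a 3,6-dihydro-2-pyranone to a diene.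

How high is the climb to the saddle point? And how far does that figure move when we swap the kind of energy, the method or the surroundings? A barrier quoted for this saddle point needs all of that named beside it. Barriers are counted from the reactant at its lowest located minimum; unless something else is named they are given in electronic energy, in the gas phase, at ωB97M-V/def2-TZVP//B3LYP-D3(BJ)/def2-SVP. For this step the calculation gives a barrier of 39.1 kcal/mol in electronic energy above the reactant at its lowest located minimum at ωB97M-V/def2-TZVP//B3LYP-D3(BJ)/def2-SVP in the gas phase.

Now walk through the kinds of energy. Next in line comes a barrier of 37.2 kcal/mol in electronic energy with zero-point energy above the reactant at its lowest located minimum at ωB97M-V/def2-TZVP//B3LYP-D3(BJ)/def2-SVP in the gas phase. Then comes a barrier of 37.2 kcal/mol in enthalpy above the reactant at its lowest located minimum at ωB97M-V/def2-TZVP//B3LYP-D3(BJ)/def2-SVP in the gas phase. The free energy of activation is the Gibbs energy gap between the saddle point and the reactant, the quantity that goes into a rate constant. Here the step faces a barrier of 38.3 kcal/mol in free energy (harmonic, 1 atm) above the reactant at its lowest located minimum at ωB97M-V/def2-TZVP//B3LYP-D3(BJ)/def2-SVP in the gas phase. Treating the low modes their own way, the step faces a barrier of 37.6 kcal/mol in free energy (low modes after Grimme, 1 atm) above the reactant at its lowest located minimum at ωB97M-V/def2-TZVP//B3LYP-D3(BJ)/def2-SVP in the gas phase. Switching the standard state gives a barrier of 38.3 kcal/mol in free energy (harmonic, 1 M) above the reactant at its lowest located minimum at ωB97M-V/def2-TZVP//B3LYP-D3(BJ)/def2-SVP in the gas phase, and with the low modes treated as before it gives a barrier of 37.6 kcal/mol in free energy (low modes after Grimme, 1 M) above the reactant at its lowest located minimum at ωB97M-V/def2-TZVP//B3LYP-D3(BJ)/def2-SVP in the gas phase.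

The same walk can be made at the geometry's own level. Going from electronic energy to electronic energy with zero-point energy at B3LYP-D3(BJ)/def2-SVP in the gas phase lowers the barrier, counted from the reactant at its lowest located minimum, by 2.0 kcal/mol. Going from electronic energy to free energy (harmonic, 1 atm) at B3LYP-D3(BJ)/def2-SVP in the gas phase moves the barrier, counted from the reactant at its lowest located minimum, by 0.8 kcal/mol, which counts as about the same.

Now keep the structures as they are and swap only the method used for the energy. On the geometries optimised at B3LYP-D3(BJ)/def2-SVP, the saddle point's and those of the minima on both sides, the barrier in electronic energy above the reactant at its lowest located minimum in the gas phase comes to 31.3 kcal/mol at B3LYP-D3(BJ)/def2-SVP, 39.8 kcal/mol at M06-2X/6-311+G(d,p), 34.2 kcal/mol at PBE0-D3(BJ)/def2-TZVP and 39.1 kcal/mol at ωB97M-V/def2-TZVP. Measured against the geometry's own level, going from B3LYP-D3(BJ)/def2-SVP to M06-2X/6-311+G(d,p)//B3LYP-D3(BJ)/def2-SVP, in electronic energy in the gas phase, raises the barrier, counted from the reactant at its lowest located minimum, by 8.5 kcal/mol. The other comparison runs the same way: going from B3LYP-D3(BJ)/def2-SVP to PBE0-D3(BJ)/def2-TZVP//B3LYP-D3(BJ)/def2-SVP, in electronic energy in the gas phase, raises the barrier, counted from the reactant at its lowest located minimum, by 2.9 kcal/mol.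

Solvent comes last, with two models for each of two solvents. Going from the gas phase to a conductor-like polarizable continuum model of acetonitrile at B3LYP-D3(BJ)/def2-SVP, in electronic energy, lowers the barrier, counted from the reactant at its lowest located minimum, by 3.0 kcal/mol. With the second model, going from the gas phase to the SMD (solvation model based on density) continuum model of acetonitrile at B3LYP-D3(BJ)/def2-SVP, in electronic energy, lowers the barrier, counted from the reactant at its lowest located minimum, by 2.0 kcal/mol. Turning to the other solvent, going from the gas phase to a conductor-like polarizable continuum model of toluene at B3LYP-D3(BJ)/def2-SVP, in electronic energy, lowers the barrier, counted from the reactant at its lowest located minimum, by 1.6 kcal/mol. Its second model completes the set: going from the gas phase to the SMD (solvation model based on density) continuum model of toluene at B3LYP-D3(BJ)/def2-SVP, in electronic energy, moves the barrier, counted from the reactant at its lowest located minimum, by 0.9 kcal/mol, which counts as about the same.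

The step ends with a -5.6 kcal/mol reaction energy in electronic energy between the minima at the two ends of the path at B3LYP-D3(BJ)/def2-SVP in the gas phase. It also shows a -3.1 kcal/mol reaction energy in electronic energy between the minima at the two ends of the path at ωB97M-V/def2-TZVP//B3LYP-D3(BJ)/def2-SVP in the gas phase.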